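In `[CH:1]1=[N:7][C@H:6]2[N:2]=[N:4][C@@H:5]1C[C@H]2Cc1ccccc1`, C6 carries two nitrogens, N7 of the imine and N2 of the azo bridge, and its third heavy neighbour is the ring carbon that bears the benzyl group. C5 carries N4 of the same bridge, the imine carbon C1 and a ring methylene. The step as drawn is `c1ccc(C[C@@H]2C[C@@H:5]3[CH:1]=[N:7][C@H:6]2[N:2]=[N:4]3)cc1>>c1ccc(C[C@@H]2C[CH:5]=[CH:1][N:7]=[CH:6]2)cc1.[N:4]#[N:2]`. As drawn, from left to right, this step is a retro-Diels-Alder loss of dinitrogen from the bridged adduct of an azine and an alkene or allene. The bonds C5-N4 and N2-C6 break, and N4 and N2 leave as dinitrogen. In the remaining ring, C5-C1 rises to a double bond, C6-N7 rises to a double bond and N7-C1 drops to a single bond; in the departing dinitrogen, N2-N4 rises to a triple bond.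

From these structures one would expect the two breaking bonds to behave differently. The forecaster reasoned that the N7 lone pair would assist cleavage at C6. Cleavage at C5 should give an azaallyl-type fragment through C1 and N7, and the forecaster judged that help to be the smaller one. It expected N2-C6 to stretch ahead of C5-N4. It also expected the second bond to follow within the same descent, so that the path would show one stage. The forecaster reasoned that both bonds would have to lengthen before the driving force would be felt. It thought that the imine and the remote benzyl group would change the barrier little. The forecaster expected the transition state to be central in bond extension.

The path itself can now be followed. Here the level is B3LYP-D3(BJ)/def2-SVP in the gas phase, energies are told in electronic energy and a barrier is measured from the minimum at the reactant end of the path, save where something else is named. By bond order is meant the Wiberg bond order in the IAO basis, by charge the IAO charge. Follow C5-N4 and N2-C6 along the path: 4% of the way along the stretch of the path in which the bonds change, the electronic energy at B3LYP-D3(BJ)/def2-SVP in the gas phase lies 2.0 kcal/mol above the minimum at the reactant end of the path; C5-N4 measures 1.61 Å (bond order 0.85), N2-C6 measures 1.59 Å (0.85).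

Where does the transition state lie? 27% of the stretch of the path in which the bonds change lies before the transition state. What do C5-N4 and N2-C6 measure there? 27% of the way along the stretch of the path in which the bonds change, the electronic energy at B3LYP-D3(BJ)/def2-SVP in the gas phase lies 7.4 kcal/mol above the minimum at the reactant end of the path; C5-N4 measures 1.85 Å (bond order 0.56), N2-C6 measures 1.79 Å (0.59). The blind forecast that the transition state would be central does not hold: early or late is judged here by the bond orders: on average the two breaking bonds have come 38% of their way at the transition state (early under 40%, late over 60%), which makes it early; the place on the way, in per cent of the stretch, is a second measure.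

How high is this saddle point? The climb comes out as a barrier of 10.6 kcal/mol at ωB97M-V/def2-TZVP//B3LYP-D3(BJ)/def2-SVP in the gas phase, in electronic energy, above the minimum at the reactant end of the path. Beside it stands a barrier of 7.4 kcal/mol at B3LYP-D3(BJ)/def2-SVP in the gas phase, in electronic energy, above the minimum at the reactant end of the path. The blind forecast of 31.0 kcal/mol for the barrier in electronic energy above the minimum at the reactant end of the path at B3LYP-D3(BJ)/def2-SVP in the gas phase came out 23.6 kcal/mol too high.

Do C5-N4 and N2-C6 change together or one after the other? C5-N4 and N2-C6 are about equally far along at the transition state. Over the stretch as a whole, C5-N4 has made half of its change by 33% of the stretch of the path in which the bonds change, and N2-C6 has made half of its change by 35% of that stretch. The blind forecast that N2-C6 would change before C5-N4 along the path has the numbers leaning against it: they put C5-N4 slightly ahead, though not by enough on every measure for a firm call. For the profile as a whole, the forecast that the path would run in one stage holds: the path has a single stage.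

Look again at C5-N4 and N2-C6: 98% of the way along the stretch of the path in which the bonds change, the electronic energy at B3LYP-D3(BJ)/def2-SVP in the gas phase lies 22.0 kcal/mol below the minimum at the reactant end of the path; C5-N4 measures 2.56 Å (bond order 0.05), N2-C6 measures 2.45 Å (0.06). At 98% of that stretch the path is not yet at its end: the energy there lies 11.3 kcal/mol above the minimum at the product end of the path. The calculation gives a -33.3 kcal/mol reaction energy at B3LYP-D3(BJ)/def2-SVP in the gas phase, in electronic energy, between the minima at the two ends of the path.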